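Student: How close can somebody get to the transition state of this cycloaddition with nothing in hand but the drawn structures?

Let us begin with what the forecaster could see. It had the two reactants, the product, the list of bonds that change, and the method and medium in which the answer was wanted. It had no energy, no length, no bond order and no charge from the calculation. To name the molecules, partner A is `C[C:8]1=[CH:6]C[CH:3]=[CH:2]1`, which bears C2, C3, C6 and C8, and partner B is `N#C/[CH:4]=[CH:1]/Cl`, which bears C1 and C4. The whole change, with labels on the reacting atoms, is `C[C:8]1=[CH:6]C[CH:3]=[CH:2]1.N#C/[CH:4]=[CH:1]/Cl>>C[C:8]1=[CH:2][C@H:3]2C[C@@H:6]1[C@@H:1](Cl)[C@@H:4]2C#N`.

Read the drawing slowly. Partner A is a five-membered carbon ring with two double bonds, and a methyl group stands on C8. Partner B is an alkene whose C4 bears the cyano group and whose C1 bears the chlorine atom. Two bonds form: C6-C1 is a new bond, and C3-C4 is a new bond as well. Of the old double bonds, C6-C8 drops to a single bond, C2-C3 drops to a single bond, and C1-C4 drops to a single bond. In the middle of partner A, C8-C2 rises to a double bond. The product is a bicyclic skeleton. At the saddle point the reacting atoms make up a ring of six, and the approach treated is the exo one.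

Now the reasoning from the structures alone. The forecaster reasoned that the cyano group pulls electron density away from C4, and so mistook that carbon for the electrophilic end of the alkene, which is in fact the far carbon, C1. It thought the chlorine atom on C1 would contribute only weakly. The forecaster argued that the methyl group on C8 pushes electron density into the ring and, probably mistakenly, that it enriches the remote end C3 above all; a methyl group in that position usually does most for the adjacent end, C6. It concluded that the best giving end would pair with the best receiving end. From this it expected C3-C4 to be the tighter of the two new contacts at the saddle point, and it expected C6-C1 to be the more stretched one. On the barrier, the forecaster reasoned that a ring already locked in the reactive shape should cost nothing to arrange. It judged that one cyano group gives real but single help, and that the chlorine atom would add next to nothing. The height it expected was therefore a moderate one. Finally, the forecaster pictured forming bonds still stretched well beyond single bonds, and it guessed an early transition state.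

Then the calculation, taken item by item, starting with the geometry. The optimised saddle point has C6-C1 measuring 2.12 Å at the transition state. On this contact, the forecast of 2.35 Å for C6-C1 is 0.23 Å longer than the calculated value. The other new contact appears as C3-C4 measuring 2.36 Å. The forecast of 2.15 Å for C3-C4 is 0.21 Å shorter than the calculated value. The guess that C3-C4 would be the tighter contact did not hold: C6-C1 is the tighter one. For scale, the finished molecule shows C6-C1 measuring 1.55 Å at the product end of the path and C3-C4 measuring 1.58 Å.

The energy needs a convention before it means anything: barriers are counted from the separated molecules; unless something else is named they are given in electronic energy, in the gas phase, at ωB97M-V/def2-TZVP//B3LYP-D3(BJ)/def2-SVP. With that fixed, the climb comes out as a 14.5 kcal/mol barrier in electronic energy above the separated molecules at ωB97M-V/def2-TZVP//B3LYP-D3(BJ)/def2-SVP in the gas phase. As for the height, the blind forecast of 16.0 kcal/mol for the barrier in electronic energy above the separated molecules at ωB97M-V/def2-TZVP//B3LYP-D3(BJ)/def2-SVP in the gas phase lies 1.5 kcal/mol over the calculated value and counts as a hit.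

What remains is the question of where on the way from reactants to product the saddle point stands. A word on terms: by bond order is meant the Wiberg bond order in the IAO basis, by charge the IAO charge, at B3LYP-D3(BJ)/def2-SVP. In these terms, C6-C1 has covered 44% of the way to its product bond order at the transition state, and C3-C4 has covered 31% of the way to its product bond order. In the calculation, on average the two forming bonds stand at 38% of their change in bond order. Concerning the position, the blind forecast that the transition state would be early holds: the transition state is early.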